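`O=C(Cn1cnc2cnccc2c1=O)[CH2:5][C@H:1]1[NH:3][CH2:2][CH2:4][CH2:9][C@@H:6]1[OH:8]`

This molecule has a pyridine ring fused to a pyrimidinone, and apart from that pair a piperidine ring, joined to it by a short chain: from a pyrimidinone nitrogen a methylene leads to a ketone, and a second methylene, C5, leads on to C1 of the piperidine.

Here it is, start and end drawn alike: `O=C(Cn1cnc2cnccc2c1=O)[CH2:5][C@H:1]1[NH:3][CH2:2][CH2:4][CH2:9][C@@H:6]1[OH:8]`.

Both energies and geometries come from OrbMol v2, a neural network potential.

The moving part is the saturated ring alone, C1-C6-C9-C4-C2-N3, closed by the bond from N3 back to C1. Three things sit on it: the chain through C5 on C1, the hydroxyl oxygen O8 on C6 next door, and H3 on the ring nitrogen N3. The fused pair hangs at the far end of the chain, outside the moving part.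

The motion is a piperidine ring passing out of its chair.

The drawing fixes the connections and the stereocentres at C1 and C6, and it leaves some questions open. Where do C5, O8 and H3 point at the start? Which shape does the ring reach? Does N3 change its geometry along the way? How puckered is the ring at the top of the path? What does the step cost?

The chair is the one in which C5 on C1 is equatorial, O8 on C6 is equatorial and H3 on N3 is equatorial. From the chair the ring goes over to a twist-boat. The sum of the three bond angles at N3 is about 330° in the chair, 331° at the saddle point and about 330° in the twist-boat.

The potential was trained to match ωB97M-V in def2-TZVPD.

The ring's puckering amplitude reads 0.58 Å at the saddle point, against 0.57 Å in the chair and 0.75 Å in the twist-boat.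

Barriers count from the starting minimum, as gas-phase electronic energy, except where stated.

The step out of the chair carries a barrier of 10.3 kcal/mol in electronic energy and a free energy barrier of 10.6 kcal/mol at 298 K (low modes after Grimme).

The path was followed from a single initial conformer.

The end lies 4.6 kcal/mol above the start in electronic energy. From there the ring faces a return barrier of 5.7 kcal/mol in electronic energy. In free energy at 298 K, the end minus the start is 4.8 kcal/mol.

This is the first leg of a ring inversion; the way on to the other chair was not computed.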